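`C[C:3](=[CH2:7])[N-:9][N+:8]#[C:1]c1cccc(F)c1>>C[C:3]1=[N:9][N:8]=[C:1](c2cccc(F)c2)[CH2:7]1`

`C[C:3](=[CH2:7])[N-:9][N+:8]#[C:1]c1ccco1>>C[C:3]1=[N:9][N:8]=[C:1](c2ccco2)[CH2:7]1`

One class holds both reactions shown: taken from left to right as drawn, either one is a 1,5-electrocyclisation of an N-vinyl nitrile imine.

The 3-fluorophenyl member and the 2-furyl member share the same reacting chain on the left-hand side: C7, C3, N9, N8 and C1 in a row. C7 is the methylene end of a double bond to C3, and C3 also carries a methyl group. N9 has the formal negative charge, N8 the formal positive charge, and N8 is triple-bonded to C1. The right-hand side of each reaction is a neutral five-membered ring made of those same five atoms. The new bond is C1-C7, and it closes the ring. C3-C7 drops to a single bond. N9-C3 rises to a double bond. C1-N8, triple on the left-hand side, is a double bond on the right-hand side. Both formal charges are gone. The one group that is changed stands on C1: a 3-fluorophenyl ring in one member, a 2-furyl ring in the other. On the left-hand side it is attached to C1 at the end of the triple bond. On the right-hand side it is attached to C1 as a ring carbon, which now holds C1-C7. The group's fluorine and ring oxygen lie further off from C1.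

The four reaction energies are computed at B3LYP-D3(BJ)/def2-SVP for the gas phase; for both members the reaction energy is taken between the reactant and the product, each at its lowest located minimum, right-hand side less left-hand side; reaction energies are ranked with their signs, the more negative being the lower, and not ranked at 1.0 kcal/mol or less apart; neither kind of energy has structures of its own: structures and harmonic frequencies are those of B3LYP-D3(BJ)/def2-SVP; in the zero-point-corrected energy each molecule's electronic energy is raised by the zero-point energy of its harmonic vibrations.

The 3-fluorophenyl member has a reaction energy of -40.7 kcal/mol in electronic energy, the 2-furyl member one of -41.5 kcal/mol: too close to call, the difference being 0.8 kcal/mol.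

The reaction energies in the zero-point-corrected energy are -39.2 kcal/mol (the 3-fluorophenyl member) and -40.3 kcal/mol (the 2-furyl member); the difference comes to 1.1 kcal/mol, and the lower value belongs to the 2-furyl member.

Subtracting the 3-fluorophenyl member's reaction energy from the 2-furyl member's gives the energy of a formal exchange: the 2-furyl member's reaction forwards, the 3-fluorophenyl member's backwards.

The step from electronic energy to the zero-point-corrected energy changes the reaction energy of the 3-fluorophenyl member by +1.5 kcal/mol and that of the 2-furyl member by +1.2 kcal/mol: the difference goes from -0.8 kcal/mol to -1.1 kcal/mol, a change of 0.3 kcal/mol.

The count for this class covers 86 pairs built from 59 reactions: 0.1 kcal/mol is the median size of a difference's change, 1.6 kcal/mol that of a reaction energy's shift; in eight pairs out of ten the change is 0.2 kcal/mol or less; a lower member can be named in electronic energy in 54 pairs: in the zero-point-corrected energy the same member is lower in 52, the other in none, and the call is too close in 2; the pairs counted for the class include this pair.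

If a pair is a new one of this class, estimate the difference in the zero-point-corrected energy by the one in electronic energy; eight times out of ten the two lie within 0.2 kcal/mol; of the 54 ranked pairs the ranking survives in 52; for a single reaction energy the median shift is 1.6 kcal/mol: at least twice a difference's 0.1 kcal/mol; the 0.2 kcal/mol reflects how the differences scatter, not how accurate the harmonic treatment is.

For this pair the rule is off by 0.3 kcal/mol, a miss outside the 0.2 kcal/mol that covers eight pairs in ten; in electronic energy no lower member can be named, while in the zero-point-corrected energy the 2-furyl member lies lower.

How often such an estimate holds was counted on some computed cases of the class; for further cases it may hold less often.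

B3LYP-D3(BJ)/def2-SVP puts the electronic reaction energies too high: on the same geometries ωB97M-V/def2-TZVP gives -52.2 kcal/mol for the 3-fluorophenyl member and -52.5 kcal/mol for the 2-furyl member.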